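On seeing `CO/[CH:5]=[CH:1]/[CH2:4][O:3][C:7]#[N:9]` set beside `CO[C@@H:5]([CH:1]=[CH2:4])[N:9]=[C:7]=[O:3]`, the forecaster thought of a sigmatropic shift running through a cyclic arrangement of the reacting atoms. The drawn structures give the bookkeeping. The cyanate group hangs on the methylene carbon C4 through O3. At the other end of the allyl unit, C5 bears a methoxy group. On the way to the product O3-C4 breaks and N9-C5 forms. The cyanate becomes an isocyanate, and C4 ends as a terminal methylene carbon.

The forecaster reasoned that the methoxy group on C5 would stabilise positive charge on the allyl fragment as the link to oxygen loosens. It reasoned that the departing bond should therefore stretch while the contact from nitrogen is still long. The forecaster argued that the isocyanate should lie below the cyanate in energy, and that nitrogen and oxygen sharing one carbon would add to that. From a strongly exothermic, donor-assisted shift it expected a transition state that comes early and keeps a reactant-like geometry. The forecaster assumed that the ring should stay compact enough for overlap at both termini, and it guessed both distances with that limit in mind. The oxygen donor was also expected to bring the barrier below that of an allyl cyanate carrying no such group.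

The geometry comes first. In the calculation the reacting atoms form a ring of six atoms at the saddle point, and the path has a single stage. The bond to oxygen starts as O3-C4 at 1.50 Å at the reactant end of the path, and the optimised saddle point has O3-C4 at 1.97 Å at the transition state. On this distance, the forecast of 2.00 Å for O3-C4 came out 0.03 Å too long, which counts as a hit. Across the ring, the optimised structure places N9-C5 at 2.68 Å, to be set against N9-C5 at 1.46 Å at the product end of the path. The blind forecast of 2.30 Å for N9-C5 at the transition state came out 0.38 Å too short.

Lengths alone do not say how much bonding is left or gained. For that a definition is needed: by bond order is meant the Wiberg bond order in the IAO basis, by charge the IAO charge, at B3LYP-D3(BJ)/def2-SVP. The saddle point then carries O3-C4 with a bond order of 0.37 at the transition state and N9-C5 with a bond order of 0.09. Within the allyl unit the computed structure has C4-C1 with a bond order of 1.41 and C1-C5 with a bond order of 1.47. In the migrating group there are C7-O3 with a bond order of 1.45 and N9-C7 with a bond order of 2.47. Expressed as progress, O3-C4 has covered 54% of the way to its product bond order, whereas N9-C5 has covered 9% of the way to its product bond order. As for the sequence, along the path O3-C4 changes before N9-C5. The average is the remaining figure: on average the two forming and breaking bonds stand at 32% of their change in bond order at the transition state. Where the saddle point lies on the path is then settled: the blind forecast that the transition state would be early holds: this is an early transition state.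

The charges can be followed atom by atom. On the nitrogen the analysis assigns a charge of -0.34 e on N9 at the reactant end of the path and a charge of -0.45 e on N9 at the transition state. The oxygen carries a charge of -0.30 e on O3 at the reactant end of the path and a charge of -0.40 e on O3 at the transition state. The carbon bearing the methoxy group has a charge of 0.11 e on C5 at the reactant end of the path and a charge of 0.18 e on C5 at the transition state.

What remains is the energy, and a convention is needed before any value is quoted: energies are given in electronic energy at ωB97M-V/def2-TZVP//B3LYP-D3(BJ)/def2-SVP in the gas phase, unless something else is named, and a barrier is counted from the reactant at its lowest located minimum. The whole step comes with a reaction energy in electronic energy between the separate, relaxed molecules of the two sides at ωB97M-V/def2-TZVP//B3LYP-D3(BJ)/def2-SVP in the gas phase that comes to -23.4 kcal/mol. The medium was varied at the level of the geometry. With the polar continuum, going from the gas phase to the SMD (solvation model based on density) continuum model of acetonitrile at B3LYP-D3(BJ)/def2-SVP, in electronic energy, lowers the barrier, counted from the reactant at its lowest located minimum, by 1.8 kcal/mol. With the nonpolar one, going from the gas phase to the SMD (solvation model based on density) continuum model of toluene at B3LYP-D3(BJ)/def2-SVP, in electronic energy, moves the barrier, counted from the reactant at its lowest located minimum, by 1.0 kcal/mol, which counts as about the same. The functional was varied as well. One hybrid functional yields a 6.0 kcal/mol barrier in electronic energy above the reactant at its lowest located minimum at B3LYP-D3(BJ)/def2-TZVP//B3LYP-D3(BJ)/def2-SVP in the gas phase. Another yields a 13.6 kcal/mol barrier in electronic energy above the reactant at its lowest located minimum at M06-2X/def2-TZVP//B3LYP-D3(BJ)/def2-SVP in the gas phase. The reference treatment of this discussion arrives at an 11.4 kcal/mol barrier in electronic energy above the reactant at its lowest located minimum at ωB97M-V/def2-TZVP//B3LYP-D3(BJ)/def2-SVP in the gas phase. Against that value, the blind forecast of 19.0 kcal/mol for the barrier in electronic energy above the reactant at its lowest located minimum at ωB97M-V/def2-TZVP//B3LYP-D3(BJ)/def2-SVP in the gas phase came out 7.6 kcal/mol too high.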